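Question: for the step `C[C:5]1(C)[C:3](C(F)(F)F)=[CH:2][CH2:9][S:7]1(=O)=O>>C[C:5](C)=[C:3](C(F)(F)F)[CH:2]=[CH2:9].O=[S:7]=O`, how high is the barrier, and what does the one word "barrier" stand for?

C5-S7 and C9-S7 have to break, and S7 leaves with its two oxygens as sulfur dioxide. The carbon skeleton rearranges its drawn bonds: C5-C3 rises to a double bond, C2-C9 rises to a double bond, and C3-C2 drops to a single bond. The reactant is a five-membered ring. In it, C5 carries two methyl groups and C3 carries the trifluoromethyl group, and both stay in place in the diene. As drawn, from left to right, this step is a cheletropic loss of sulfur dioxide from a 3-sulfolene to a diene.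

One saddle point stands between these structures, and several correct numbers can be quoted for it. How high does it stand above the reactant? How far does that height move when only the method of the energy changes? And how far does it move when a continuum medium is added?

To put a height on the saddle point, the terms have to be fixed: what follows is electronic energy at ωB97M-V/def2-TZVP on geometries from B3LYP-D3(BJ)/def2-SVP in the gas phase, with each barrier counted from the reactant at its lowest located minimum, wherever nothing else is named. With those terms, the step has a barrier of 37.5 kcal/mol above the reactant at its lowest located minimum, in electronic energy at ωB97M-V/def2-TZVP//B3LYP-D3(BJ)/def2-SVP in the gas phase.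

Now the geometries stay put and the method of the energy changes. For the five methods in turn, with the saddle point and the minima on both sides kept as optimised at B3LYP-D3(BJ)/def2-SVP, the barrier in electronic energy above the reactant at its lowest located minimum in the gas phase comes to 23.7 kcal/mol at B3LYP-D3(BJ)/def2-SVP, 25.9 kcal/mol at B3LYP/6-31G(d), 35.7 kcal/mol at PBE0-D3(BJ)/def2-TZVP, 33.3 kcal/mol at ωB97X-D/def2-SVP and 37.5 kcal/mol at ωB97M-V/def2-TZVP. Three shifts can be read against the method that produced the geometries. First, set against B3LYP-D3(BJ)/def2-SVP, B3LYP/6-31G(d)//B3LYP-D3(BJ)/def2-SVP raises the barrier, counted from the reactant at its lowest located minimum, by 2.2 kcal/mol; both barriers are in electronic energy in the gas phase. Next, set against B3LYP-D3(BJ)/def2-SVP, PBE0-D3(BJ)/def2-TZVP//B3LYP-D3(BJ)/def2-SVP raises the barrier, counted from the reactant at its lowest located minimum, by 12.0 kcal/mol; both barriers are in electronic energy in the gas phase. Finally, set against B3LYP-D3(BJ)/def2-SVP, ωB97X-D/def2-SVP//B3LYP-D3(BJ)/def2-SVP raises the barrier, counted from the reactant at its lowest located minimum, by 9.6 kcal/mol; both barriers are in electronic energy in the gas phase.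

The last question concerns the surrounding medium, which enters through continuum models. Going from the gas phase to a conductor-like polarizable continuum model of acetonitrile at B3LYP-D3(BJ)/def2-SVP, in electronic energy, raises the barrier, counted from the reactant at its lowest located minimum, by 1.1 kcal/mol. The second solvent appears under two models. Going from the gas phase to a conductor-like polarizable continuum model of toluene at B3LYP-D3(BJ)/def2-SVP, in electronic energy, moves the barrier, counted from the reactant at its lowest located minimum, by 0.6 kcal/mol: the two values count as about the same. Going from the gas phase to the SMD (solvation model based on density) continuum model of toluene at B3LYP-D3(BJ)/def2-SVP, in electronic energy, moves the barrier, counted from the reactant at its lowest located minimum, by 0.4 kcal/mol: the two values count as about the same.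

The step leads to the diene and sulfur dioxide. The step carries a 3.0 kcal/mol reaction energy between the minima at the two ends of the path, in electronic energy at B3LYP-D3(BJ)/def2-SVP in the gas phase. It also carries a 14.4 kcal/mol reaction energy between the minima at the two ends of the path, in electronic energy at ωB97M-V/def2-TZVP//B3LYP-D3(BJ)/def2-SVP in the gas phase.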